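Trace the reaction `COC(=O)[CH:6]=[N+:2]=[N-:8].CS[C:7]#[C:1]C>>COC(=O)[C@@H:6]1[N:2]=[N:8][C:7](SC)=[C:1]1C` from its reactant end to its product end, and state where the transition state lies and how high the barrier stands.

At the reactant end stand two molecules, `COC(=O)[CH:6]=[N+:2]=[N-:8]` and `CS[C:7]#[C:1]C`. In the one with the labels C6, N2 and N8, a chain of three atoms runs from C6 through N2 to the terminal N8. C6 carries a hydrogen and the ester group, N2 bears the formal plus charge and N8 the formal minus charge. In the other molecule, C7 and C1 share a triple bond; C7 carries the methylthio group and C1 carries a methyl group.

The step drawn here, read from left to right, is a 1,3-dipolar cycloaddition of a diazo compound to an alkyne.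

Reading the product against the reactants shows what must happen. Two new bonds form: C6-C1 forms and N8-C7 forms. C6, N2, N8, C7 and C1 then make up a ring of five atoms. The drawn product has C6-N2 as a single bond, where the reactant has a double bond, and C1-C7 as a double bond, where the reactant has a triple bond. N2-N8 is drawn double on both sides, and the formal charges on N2 and N8 are gone from the drawing. The hydrogen and the ester group stay on C6, the methyl group stays on C1 and the methylthio group stays on C7.

Throughout, energies are given in electronic energy at B3LYP-D3(BJ)/def2-SVP in the gas phase and a barrier is counted from the complex of the two partners, unless something else is named. Likewise, the bond orders are of Wiberg's kind, in the IAO basis and the charges are IAO charges.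

Where does the transition state lie on the path? The transition state comes at 34% of the stretch of the path in which the bonds change. The pairs to look at are C6 with C1 and N8 with C7: once 34% of the stretch of the path in which the bonds change lies behind, the electronic energy at B3LYP-D3(BJ)/def2-SVP in the gas phase has come to 23.5 kcal/mol above the complex of the two partners; C6-C1 measures 2.22 Å (bond order 0.31), N8-C7 measures 2.28 Å (0.27).

How high is the barrier? The computed climb amounts to a barrier of 23.5 kcal/mol at B3LYP-D3(BJ)/def2-SVP in the gas phase, in electronic energy, above the complex of the two partners. Beside it stands a barrier of 25.3 kcal/mol at ωB97M-V/def2-TZVP//B3LYP-D3(BJ)/def2-SVP in the gas phase, in electronic energy, above the complex of the two partners.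

How far have the two forming bonds come at the transition state? Early or late is judged here by the bond orders: on average the two forming bonds have come 28% of their way at the transition state (early under 40%, late over 60%), which makes it early; the place on the way, in per cent of the stretch, is a second measure. The path runs in one stage.

The pairs to look at now are C6 with C1 and N8 with C7: once 97% of the stretch of the path in which the bonds change lies behind, the electronic energy at B3LYP-D3(BJ)/def2-SVP in the gas phase has come to 21.6 kcal/mol below the complex of the two partners; C6-C1 measures 1.55 Å (bond order 0.95), N8-C7 measures 1.59 Å (0.96).

The point at 97% of that stretch is not the path's end: its energy stands 11.6 kcal/mol above the minimum at the product end of the path. For the whole step, the calculation gives a reaction energy of -33.2 kcal/mol at B3LYP-D3(BJ)/def2-SVP in the gas phase, in electronic energy, between the minima at the two ends of the path.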